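`O=[c:5]1[o:2][n:7][c:1](-[c:9]2ccc(C(F)F)nc2)[o:3]1`

Let's start with the bonds, class. C9-N7 has to form, and C9-C1, N7-O2 and C5-O3 have to break. Here is the reaction as drawn: `O=[c:5]1[o:2][n:7][c:1](-[c:9]2ccc(C(F)F)nc2)[o:3]1>>O=[C:5]=[O:2].FC(F)c1cc[c:9]([N:7]=[C:1]=[O:3])cn1`. As drawn, from left to right, this step is a loss of carbon dioxide from a dioxazolone to an isocyanate (the Lossen type).

Now read the left-hand side with me. You have a five-membered ring of two carbons, two oxygens and one nitrogen. Going round it, C5 is bonded to O2, O2 to N7, N7 to C1, C1 to O3, and O3 back to C5. C5 also carries an oxygen outside the ring, and C1 carries C9, a carbon of the six-membered ring with the difluoromethyl group.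

Now the right-hand side. C5 keeps O2 and its outer oxygen, and that is your carbon dioxide. N7 keeps C1, C1 keeps O3, and C9 is now bonded to N7. So the six-membered ring has moved from C1 to N7, and you can read that from the labels alone. The chain of C9, N7, C1 and O3 is the isocyanate.

We need two conventions for the walk along the path. Unless something else is named, an energy here is an electronic energy at B3LYP-D3(BJ)/def2-SVP in the gas phase, and a barrier is counted from the minimum at the reactant end of the path. Charges are IAO charges and bond orders are Wiberg bond orders in the IAO basis.

Look at the atoms around N7 and C5 at our opening point. 1% into the stretch of the path in which the bonds change, the electronic energy at B3LYP-D3(BJ)/def2-SVP in the gas phase stands at 10.6 kcal/mol above the minimum at the reactant end of the path; C9-N7 is 2.40 Å long (bond order 0.01), C9-C1 is 1.50 Å long (1.00), N7-O2 is 1.44 Å long (0.97), C5-O3 is 1.51 Å long (0.84).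

Where does the transition state lie? The transition state lies at 38% of the stretch of the path in which the bonds change.

How high is that point? The calculation gives a 42.4 kcal/mol barrier in electronic energy above the minimum at the reactant end of the path at B3LYP-D3(BJ)/def2-SVP in the gas phase. Right beside it stands a 44.9 kcal/mol barrier in electronic energy above the minimum at the reactant end of the path at ωB97M-V/def2-TZVP//B3LYP-D3(BJ)/def2-SVP in the gas phase.

Which of the bonds have come further at that point? At the transition state, N7-O2 is further along than C9-N7, and C5-O3 is further along than C9-C1 at the transition state.

And how far have the four come as a set? The four forming and breaking bonds have made 45% of their change in bond order at the transition state, on average: by that measure (under 40% early, over 60% late) it is central; where it lies on the way, in per cent of the stretch, is another measure.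

Now turn to C9, the atom that changes partners, and keep your eye on N7 and C1. 75% into the stretch of the path in which the bonds change, the electronic energy at B3LYP-D3(BJ)/def2-SVP in the gas phase stands at 9.1 kcal/mol above the minimum at the reactant end of the path; C9-N7 is 1.63 Å long (bond order 0.74), C9-C1 is 1.77 Å long (0.32), N7-O2 is 2.50 Å long (0.01), C5-O3 is 2.52 Å long (0.02). Notice that at 75% of that stretch the path is not yet at its end: the energy there lies 56.5 kcal/mol above the minimum at the product end of the path. Over the whole step you get a reaction energy in electronic energy between the minima at the two ends of the path at B3LYP-D3(BJ)/def2-SVP in the gas phase that comes to -47.4 kcal/mol.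

Do the bonds change together or one after the other? Along the path C5-O3 changes before C9-N7, and along the path N7-O2 changes before C9-C1.

You can put places on that sequence. C5-O3 is half changed at 18% of the stretch of the path in which the bonds change, and N7-O2 is half changed at 32% of that stretch. For the pair at C9, C9-C1 is half changed at 62% of that stretch, and C9-N7 is half changed at 63% of that stretch.

One plain statement goes with all of this: the path runs in one stage.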